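`CC(=O)O[C:5](/[CH:3]=[N:1]/C)=[N+:4]=[N-:6]`

An acetoxy group sits on C5 and a methyl group on N1 in `CC(=O)O[C:5](/[CH:3]=[N:1]/C)=[N+:4]=[N-:6]>>CC(=O)O[c:5]1[cH:3][n:1](C)[n:6][n:4]1`. As drawn, from left to right, this step is a ring closure of an alpha-diazoimine to a 1,2,3-triazole.

How are the reacting atoms joined in the reactant? C5 is the diazo carbon: it is bonded to C3 and doubly bonded to N4, and N4 is doubly bonded to the terminal nitrogen, N6. N4 bears a formal positive charge and N6 a formal negative charge. C3 carries one hydrogen and a double bond to N1, the imine nitrogen.

Which bonds change? The new bond is N1-N6, which closes the ring between the imine nitrogen and the end of the diazo group. N1-C3 and N4-C5 drop to single bonds, and C3-C5 rises to a double bond.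

What does the product look like? It has a five-membered ring of two carbons and three nitrogens, and its drawing has no formal charges. N1 now has three neighbours: the methyl carbon, C3 and N6.

The geometries are those optimised in the gas phase, and a solvent model enters by single-point energies on them; a barrier is counted from the reactant at its lowest located minimum; barriers are told in electronic energy, at B3LYP-D3(BJ)/def2-SVP. For this step the calculation gives a barrier of 8.0 kcal/mol in a conductor-like polarizable continuum model of acetonitrile and of 7.4 kcal/mol in the SMD (solvation model based on density) continuum model of acetonitrile: a change of -0.6 kcal/mol. With 92 steps of this class counted, the shifts centre on a median of -0.6 kcal/mol, with eight of ten inside -0.7 kcal/mol to -0.4 kcal/mol; this step belongs to those counted and lies within that span. For a further step that belongs to this class, the estimate of the barrier in the SMD model of acetonitrile is the value in the conductor-like model of acetonitrile less 0.6 kcal/mol; the margin that goes with the estimate is 0.2 kcal/mol, the farthest that the span runs from its median; the margin takes up the spread of the shift: how near a continuum model comes to a real solvent is another matter. Put to this step, the rule gives 8.0 kcal/mol less 0.6 kcal/mol, or 7.4 kcal/mol: to the tenth the barrier computed in the SMD model of acetonitrile; without the 0.6 kcal/mol of the rule the gap is 0.6 kcal/mol.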